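`FC(F)[C:2]1=[CH:3][C:4](=[O:5])[C:8](=[O:10])[O:6]1>>FC(F)[C:2]([CH:3]=[C:4]=[O:5])=[O:6].[C-:8]#[O+:10]`

`Clc1ccccc1[C:2]1=[CH:3][C:4](=[O:5])[C:8](=[O:10])[O:6]1>>Clc1ccccc1[C:2]([CH:3]=[C:4]=[O:5])=[O:6].[C-:8]#[O+:10]`

The two reactions shown share their class: either one, taken from left to right as drawn, is a loss of carbon monoxide from a furan-2,3-dione to an alpha-oxoketene.

The difluoromethyl member and the 2-chlorophenyl member have the same kind of molecule on the left-hand side: a five-membered ring of C2, C3, C4, C8 and O6, with a double bond between C2 and C3 and with carbonyl oxygens O5 on C4 and O10 on C8. On the right-hand side each member has two molecules: an open chain of C2, C3 and C4, with O6 on C2 and O5 on C4, and carbon monoxide, made up of C8 and O10. Two bonds break, O6-C8 and C8-C4, and the ring is gone. No bond joins two atoms that were unbonded on the left-hand side. O6-C2 rises to a double bond, as does C4-C3, while C3-C2 drops to a single bond, so the chain has a ketene at C4 and a ketone carbonyl at C2. C8-O10 rises to a triple bond, drawn with formal charges on C8 and O10. The one group that is changed is the group on C2: difluoromethyl in the difluoromethyl member, 2-chlorophenyl in the 2-chlorophenyl member. On both sides it sits on C2, an atom whose bonds to O6 and C3 change. Neither bond that breaks touches C2: O6 is next to it, while C8 and C4 are each two bonds away from it.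

Structures are not part of the comparison: reactants and products are those of B3LYP-D3(BJ)/def2-SVP, and so are the harmonic frequencies; two reaction energies within 1.0 kcal/mol of each other are too close to call; otherwise the more negative one is named as the lower; only the kind of energy changes; level and medium stay B3LYP-D3(BJ)/def2-SVP and the gas phase; a reaction energy is, for both members, the difference between the separate, relaxed molecules of the two sides, left-hand side subtracted from right-hand side; in the free energies the temperature is 298.15 K and each molecule is an ideal gas at 1 atm; both reactions split one molecule into two; the entropy gained with the new free motion enters only the free energy, with a minus sign. The difluoromethyl member has a reaction energy of 16.5 kcal/mol in electronic energy, the 2-chlorophenyl member one of 22.6 kcal/mol: the difluoromethyl member is lower in reaction energy by 6.1 kcal/mol. Taken in free energy, the reaction energy is 0.8 kcal/mol in the difluoromethyl member's case and 7.3 kcal/mol in the 2-chlorophenyl member's; the difference comes to 6.5 kcal/mol, and the lower value belongs to the difluoromethyl member. The 2-chlorophenyl member's reaction energy less the difluoromethyl member's equals the energy of an exchange on paper, in which the 2-chlorophenyl member's reaction runs forwards and the difluoromethyl member's backwards. On going from electronic energy to free energy the reaction energy of the difluoromethyl member shifts by -15.7 kcal/mol, the one of the 2-chlorophenyl member by -15.3 kcal/mol; with its sign, the difference is +6.1 kcal/mol before and +6.5 kcal/mol after the change, 0.4 kcal/mol apart. From 281 reactions of this class 387 pairs were formed and counted: the median shift of a reaction energy is 15.7 kcal/mol in size, the median change of a difference 0.3 kcal/mol; eight in ten differences change by 0.6 kcal/mol or less; a lower member is named in electronic energy in 227 pairs; in free energy that member stays lower in 219, gives way in none, and the call is too close in 8; the pairs counted for the class include this pair. For a pair of the class that was not counted, no correction is applied: the difference in electronic energy is taken over in free energy, and eight times out of ten that misses by 0.6 kcal/mol or less; of the 227 ranked pairs the ranking survives in 219; single reaction energies are shifted at least twice as much, 15.7 kcal/mol against 0.3 kcal/mol in the median; the counts compare one setting with the other and give no verdict on the harmonic treatment. For this pair the rule is off by 0.4 kcal/mol, a miss within the 0.6 kcal/mol that covers eight pairs in ten; and the difluoromethyl member keeps the lower reaction energy from electronic energy to free energy.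

How often such an estimate holds was counted on some computed cases of the class; for further cases it may hold less often.

B3LYP-D3(BJ)/def2-SVP puts the electronic reaction energies too high: on the same geometries ωB97M-V/def2-TZVP gives +9.9 kcal/mol for the difluoromethyl member and +14.0 kcal/mol for the 2-chlorophenyl member. In free energy that makes -5.8 kcal/mol for the difluoromethyl member, which is downhill, not uphill.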